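As drawn, in `[H]/N=C\[CH:2]([NH:9]C)[NH:8][CH3:7]>>[H]/N=C\[CH:2]=[N:8]\[H].C[NH:9][CH3:7]`, the carbon C2 bears one hydrogen, an imine carbon and two nitrogens, N8 and N9, and each of these nitrogens carries one hydrogen and one methyl group. A carbon-nitrogen bond forms, two carbon-nitrogen bonds break and a carbon-nitrogen single bond becomes a double bond: this step and the other members of its class, steps that start from one molecule, taken from a public data set and computed anew, share this pattern of bonds. Membership goes by the changing bonds and by which of them share an atom, not by what else the molecule bears; the largest member has 10 non-hydrogen atoms. The reactant `[H]/N=C\[CH:2]([NH:9]C)[NH:8][CH3:7]` is a single open chain with a terminal imine group at one end and two methylamino groups on C2 at the other. Four of its atoms react: C2, the two nitrogens on it, and C7, the methyl carbon on N8. Along the chain through N8 and C2, C7 stands three bonds from N9. C7-N8 breaks and C7-N9 forms, with the methyl carbon passing from one nitrogen to the other. N9-C2 breaks, which parts the one molecule into two, and C2-N8 rises to a double bond. At the saddle point C2, N8, C7 and N9 form a ring of four atoms. The product `[H]/N=C\[CH:2]=[N:8]\[H]` has two carbon-nitrogen double bonds on neighbouring carbons, and N8 now bears one hydrogen and no methyl group. The other product, `C[NH:9][CH3:7]`, is an amine in which N9 bears two methyl groups, C7 among them, and one hydrogen. Counted from the minimum at the reactant end of the path: electronic energies, gas phase, geometries from B3LYP-D3(BJ)/def2-SVP throughout. This step's barrier reads 82.5 kcal/mol at B3LYP-D3(BJ)/def2-SVP and 85.1 kcal/mol at ωB97M-V/def2-TZVP, a move by +2.6 kcal/mol. Among the 162 steps of its class computed alike the median move is +0.1 kcal/mol; between -2.4 kcal/mol and +4.5 kcal/mol lie eight of ten: this step lies inside that span. A small median move, +0.1 kcal/mol: the allowance is what to mind; what carries over to a next step computed alike is the barrier at B3LYP-D3(BJ)/def2-SVP plus the class's median, with an allowance of 4.4 kcal/mol, as an estimate of the barrier at ωB97M-V/def2-TZVP: it held in eight of ten or more of these steps. Two distances for this step: 2.6 kcal/mol between its barriers at B3LYP-D3(BJ)/def2-SVP and at ωB97M-V/def2-TZVP as they stand, 2.5 kcal/mol once the median is added (82.6 kcal/mol): the latter is within the allowance. This step is one of the 162 steps counted.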